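Which bonds are new and which are gone when the two molecules of this step become one, and what reaction energy goes with that change? In `CO[CH:5]=[C:1]=O.CO[C:2](OC)=[CH2:9]>>CO[C@H:5]1[C:1](=O)[CH2:9][C:2]1(OC)OC`, one methoxy group sits on C5 of the ketene, next to its central carbon C1, and two methoxy groups sit on C2 of the alkene, next to its methylene end C9. As drawn, from left to right, this step is a [2+2] cycloaddition of a ketene with an alkene to a cyclobutanone. The left side holds two molecules, the ketene `CO[CH:5]=[C:1]=O` and the alkene `[CH2:9]=[C:2](OC)OC`; the right side holds one, the cyclobutanone `CO[C@H:5]1[C:1](=O)[CH2:9][C:2]1(OC)OC`, with C1 as its ketone carbon. Two bonds are new on the product side. C5-C2 forms between the two carbons that bear methoxy groups, and C1-C9 forms between the ketene's central carbon and the methylene end. C5-C1 drops to a single bond, and C9-C2 drops to a single bond. No pair of atoms comes apart: what is gone is one bond of each of these two double bonds. The drawing of the product gives C5, now a stereocentre, one configuration. No atom leaves either molecule, and neither side carries a formal charge. For both reaction energies the reactant side's energy is taken off the product side's: a difference between the separate, relaxed molecules of the two sides; the class is one in which two molecules become one; energies, geometries and harmonic frequencies alike come from B3LYP-D3(BJ)/def2-SVP, gas phase; 298.15 K, every species an ideal gas at 1 atm. For this step the calculation gives a reaction energy of -35.8 kcal/mol in electronic energy and of -18.4 kcal/mol in free energy: its correction is +17.4 kcal/mol. +14.7 kcal/mol is the entropy term by itself: two freely moving molecules have become one, which trades translation and rotation for vibration; beside the entropy term stands +2.7 kcal/mol of zero-point energy and thermal enthalpy. Over 22,021 computed steps of every class in which two molecules become one (up to 28 non-hydrogen atoms), the corrections centre on a median of +18.1 kcal/mol, with four in five between +16.1 kcal/mol and +19.7 kcal/mol; so a step of no known class is estimated by its electronic reaction energy plus 18.1 kcal/mol, with 2.0 kcal/mol as the margin. That count is mostly of cycloadditions, though, and a whole class of any kind can lie outside its margin, often at about 15 kcal/mol. In this one class 85 steps are counted: median correction +17.1 kcal/mol, four fifths of them between +16.0 kcal/mol and +18.3 kcal/mol; the step told here stands inside that range. The class's rule gives a further step's reaction energy in free energy as its electronic reaction energy plus 17.1 kcal/mol, give or take 1.2 kcal/mol (how far that range reaches from its median); the two margins come from how far the corrections scatter; the error of the level itself is in neither. Worked on this step, the rule by the count of molecules gives -17.7 kcal/mol; computed: -18.4 kcal/mol; 0.7 kcal/mol apart, inside the count's margin of 2.0 kcal/mol. The class's rule yields -35.8 kcal/mol plus 17.1 kcal/mol, that is -18.7 kcal/mol, and leaves 0.3 kcal/mol to the computed -18.4 kcal/mol: inside the class's margin of 1.2 kcal/mol; here the class's rule comes nearer.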